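Which bonds change in the step `C[B:4](C)[C@@H:3]1[CH:2]=[CH:8][CH:1]=[C:6]1C(F)F>>C[B:4](C)[C@:6]1(C(F)F)[CH:3]=[CH:2][CH:8]=[CH:1]1`, and what barrier does that step have?

The reactant `C[B:4](C)[C@@H:3]1[CH:2]=[CH:8][CH:1]=[C:6]1C(F)F` is built on a five-membered ring of carbon atoms. Its C3 is a ring carbon with four single bonds: to the boron atom B4, to one hydrogen, and to its ring neighbours C2 and C6. B4 carries two methyl groups besides C3 and has three bonds in all. The ring neighbour C6 carries the difluoromethyl group, whose carbon holds two fluorine atoms and one hydrogen, and C6 is joined to C1 by one of the two double bonds of the ring. The other double bond of the ring lies between C2 and C8, and a single bond joins C8 to C1. C2, C8 and C1 each bear one hydrogen.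

As drawn, from left to right, this step is a [1,5]-sigmatropic shift of a boryl group around a cyclopentadiene ring.

The boron atom changes its ring carbon, from C3 to the neighbouring C6, the carbon that carries the difluoromethyl group. B4-C6 forms, a new bond from boron to the ring. B4-C3 breaks. In the same step the ring changes its pattern of double bonds. C3-C2 rises to a double bond. C1-C8 rises to a double bond. C6-C1 drops to a single bond. C8-C2 drops to a single bond. The two methyl groups on B4 and the difluoromethyl group on C6 take part in none of these changes: their bonds appear on both sides of the arrow.

What is new in the product `C[B:4](C)[C:6]1(C(F)F)[CH:3]=[CH:2][CH:8]=[CH:1]1` is a ring carbon, C6, that bears both the dimethylboryl group and the difluoromethyl group, while C3 now bears its hydrogen alone and belongs to a new double bond.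

Both barriers count from the reactant at its lowest located minimum, at B3LYP-D3(BJ)/def2-SVP, with geometries and harmonic frequencies of that level, as an ideal gas at 298.15 K and 1 atm; in this class one molecule passes through the saddle point. From electronic to Gibbs free energy a barrier adds three changes: zero-point energy, thermal enthalpy, and entropy times minus the temperature. 8.3 kcal/mol in electronic energy, 10.1 kcal/mol in free energy: a correction of +1.8 kcal/mol. One molecule keeps its translation and nearly all its rotation: the entropy term alone comes to +2.3 kcal/mol. 46 reactions of the class are counted: their median correction is +0.8 kcal/mol, and four of five run from +0.3 kcal/mol to +1.2 kcal/mol; here it lies over that range. Adding 0.8 kcal/mol to the electronic barrier of each of these reactions gave the one in free energy to within 0.5 kcal/mol in at least four cases in five: the margin to keep. 8.3 kcal/mol plus 0.8 kcal/mol makes 9.1 kcal/mol; computed: 10.1 kcal/mol; the gap, 1.0 kcal/mol, lies outside the margin.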